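A: The forecaster saw the two drawn structures, `C/C=C\C(=O)C(N)=O` and `C[C@H](C=C=O)C(N)=O`, the list of bonds that change, the level and the medium. It saw no number of the calculation.

B: Then read the drawings for me, with labels.

A: The labelled reaction is `C/[CH:7]=[CH:1]\[C:5](=O)[C:2](N)=O>>C[C@@H:7]([C:2](N)=O)[CH:1]=[C:5]=O`. In the reactant C2, the carbon of the amide group, is bonded to the ketone carbon C5. In the product C2 is bonded to C7, the carbon that bears the methyl group. C2-C7 forms and C2-C5 breaks. C1-C7 drops to a single bond, and C5-C1 rises to a double bond. No hydrogen changes place. The reacting atoms C2, C5, C1 and C7 make a ring of four atoms at the transition state.

B: What did the forecaster make of that ring?

A: The forecaster reasoned that C2 has to let go of one terminus and bind the other while the double bond shifts. It expected the four-atom ring to keep both partial bonds long and weak. The forecaster thought that the amide group could steady whatever radical character or partial charge builds on C2. It thought that the oxygen on C5 would help the ketene unit emerge, and that the methyl group would make C7 a slightly better terminus. With those aids counted in, it expected a difficult step and guessed its barrier on that footing.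

B: And the geometry?

A: The forecaster pictured the amide group hovering over the three-carbon unit. It expected the breaking bond to be stretched and the forming bond to be somewhat longer. The forecaster argued that two long partial bonds of like length should mean a central transition state.

B: Now the saddle point itself. Where does C2 stand?

A: The calculation gives C2-C7 at 2.29 Å and C2-C5 at 2.11 Å at the transition state.

B: Before any bond order, say what the term means here.

A: Here charges are IAO charges and bond orders are Wiberg bond orders in the IAO basis, at B3LYP-D3(BJ)/def2-SVP on the data set's geometries. The calculation gives a bond order of 0.30 for C2-C7 at the transition state and a bond order of 0.34 for C2-C5. For the two bonds of the three-carbon unit it gives a bond order of 1.44 for C5-C1 and a bond order of 1.31 for C1-C7. On how far each has come: C2-C7 stands at 32% of its change in bond order, and C2-C5 stands at 62% of its change in bond order.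

B: And the mean of the two?

A: By the same count, on average the two forming and breaking bonds stand at 47% of their change in bond order.

B: Then the energies. State the convention.

A: In what comes next, energies are given in electronic energy at B3LYP-D3/TZVP in the gas phase, unless something else is named, and a barrier is counted from the reactant as the data set optimised it on its own. Bond orders and charges are ours, at B3LYP-D3(BJ)/def2-SVP on the geometries of the RGD1 data set; the energies are that set's own, at B3LYP-D3/TZVP; the set assigned the saddle point to this reaction with a trained classifier, and it reports no path followed from it at a DFT level.

B: How high is the barrier?

A: The calculation gives a barrier of 82.6 kcal/mol in electronic energy at B3LYP-D3/TZVP in the gas phase (above the reactant as the data set optimised it on its own).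

B: And the two sides against each other?

A: The calculation gives a 5.0 kcal/mol reaction energy in electronic energy at B3LYP-D3/TZVP in the gas phase (between the molecules of the two sides, each as the data set optimised it on its own). For the back reaction it gives a reverse barrier in electronic energy at B3LYP-D3/TZVP in the gas phase (above the product as the data set optimised it on its own) that comes to 77.5 kcal/mol.

B: Go through the verdicts one at a time. The forming bond?

A: On C2-C7: the blind forecast of 2.25 Å for C2-C7 at the transition state came out 0.04 Å too short, which counts as a hit.

B: The breaking bond?

A: On C2-C5: the forecast of 2.15 Å for C2-C5 came out 0.04 Å too long, which counts as a hit.

B: The position of the transition state?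

A: On that point, the blind forecast that the transition state would be central holds: this is a central transition state.

B: The barrier?

A: On the barrier, the blind forecast of 42.0 kcal/mol for the barrier in electronic energy at B3LYP-D3/TZVP in the gas phase (above the reactant as the data set optimised it on its own) came out 40.6 kcal/mol too low.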